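Notes to self, one saddle point at several levels. Bonds to make and break in `COC(=O)[N-:1][N+:2](C)=[CH2:4].C[C:6]#[C:8]C(F)F>>COC(=O)[N:1]1[N:2](C)[CH2:4][C:6](C)=[C:8]1C(F)F`: C4-C6 forms and N1-C8 forms, and no bond is drawn as breaking outright. C4-N2, double on the left, drops to a single bond. C6-C8 is drawn triple on the left and double on the right.

As drawn, from left to right, this step is a 1,3-dipolar cycloaddition of an azomethine imine to an alkyne.

Reading the left side: N1 carries the negative charge and the ester group, N2 the positive charge and a methyl group, and C4 is the methylene end. On the other partner, C6 bears a methyl group and C8 the difluoromethyl group. The product as drawn holds a five-membered ring.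

The saddle point and the minima on both sides were optimised at B3LYP-D3(BJ)/def2-SVP, and every other level here is a single point on those geometries. What I want from this step: how high is the barrier at each level, what reaction energy comes with each, and how far does each barrier sit from the value at the geometry's own level?

Unless something else is named, barriers are counted from the complex of the two partners and given in electronic energy, in the gas phase, at B3LYP-D3(BJ)/def2-SVP. For the geometry's own level, the calculation finds a 10.6 kcal/mol barrier in electronic energy above the complex of the two partners at B3LYP-D3(BJ)/def2-SVP in the gas phase. Keeping the basis set, the next single point brings an 8.8 kcal/mol barrier in electronic energy above the complex of the two partners at PBE0-D3(BJ)/def2-SVP//B3LYP-D3(BJ)/def2-SVP in the gas phase. Switching basis set, the saddle point has a 12.6 kcal/mol barrier in electronic energy above the complex of the two partners at B3LYP/6-31G(d)//B3LYP-D3(BJ)/def2-SVP in the gas phase. The next single point on that basis set gives a 10.4 kcal/mol barrier in electronic energy above the complex of the two partners at B3LYP-D3(BJ)/6-31G(d)//B3LYP-D3(BJ)/def2-SVP in the gas phase. Another functional on that basis set brings a 12.4 kcal/mol barrier in electronic energy above the complex of the two partners at M06-2X/6-31G(d)//B3LYP-D3(BJ)/def2-SVP in the gas phase. Last in the series comes a 14.6 kcal/mol barrier in electronic energy above the complex of the two partners at ωB97X-D/def2-TZVP//B3LYP-D3(BJ)/def2-SVP in the gas phase.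

Now the reaction energies, level by level in the same order. The series opens with a reaction energy of -55.9 kcal/mol in electronic energy between the minima at the two ends of the path at B3LYP-D3(BJ)/def2-SVP in the gas phase, and next stands a reaction energy of -65.9 kcal/mol in electronic energy between the minima at the two ends of the path at PBE0-D3(BJ)/def2-SVP//B3LYP-D3(BJ)/def2-SVP in the gas phase. The change of basis set brings a reaction energy of -53.1 kcal/mol in electronic energy between the minima at the two ends of the path at B3LYP/6-31G(d)//B3LYP-D3(BJ)/def2-SVP in the gas phase, and then comes a reaction energy of -55.0 kcal/mol in electronic energy between the minima at the two ends of the path at B3LYP-D3(BJ)/6-31G(d)//B3LYP-D3(BJ)/def2-SVP in the gas phase. The step then has a reaction energy of -59.2 kcal/mol in electronic energy between the minima at the two ends of the path at M06-2X/6-31G(d)//B3LYP-D3(BJ)/def2-SVP in the gas phase. Closing the series is a reaction energy of -56.7 kcal/mol in electronic energy between the minima at the two ends of the path at ωB97X-D/def2-TZVP//B3LYP-D3(BJ)/def2-SVP in the gas phase.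

Now each barrier against the geometry's own value, same order again. Starting on the same basis set, set against B3LYP-D3(BJ)/def2-SVP, PBE0-D3(BJ)/def2-SVP//B3LYP-D3(BJ)/def2-SVP lowers the barrier, counted from the complex of the two partners, by 1.8 kcal/mol; both barriers are in electronic energy in the gas phase. For the next level in line, set against B3LYP-D3(BJ)/def2-SVP, B3LYP/6-31G(d)//B3LYP-D3(BJ)/def2-SVP raises the barrier, counted from the complex of the two partners, by 2.0 kcal/mol; both barriers are in electronic energy in the gas phase. One further down the line, set against B3LYP-D3(BJ)/def2-SVP, B3LYP-D3(BJ)/6-31G(d)//B3LYP-D3(BJ)/def2-SVP moves the barrier, counted from the complex of the two partners, by 0.2 kcal/mol: the two values count as about the same; both barriers are in electronic energy in the gas phase. Then, for the saddle point on that basis set with another functional, set against B3LYP-D3(BJ)/def2-SVP, M06-2X/6-31G(d)//B3LYP-D3(BJ)/def2-SVP raises the barrier, counted from the complex of the two partners, by 1.8 kcal/mol; both barriers are in electronic energy in the gas phase. And for the final single point, set against B3LYP-D3(BJ)/def2-SVP, ωB97X-D/def2-TZVP//B3LYP-D3(BJ)/def2-SVP raises the barrier, counted from the complex of the two partners, by 4.0 kcal/mol; both barriers are in electronic energy in the gas phase.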